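`[H]/N=[C:9](/[CH:8]=[C:3](\C)C(=C)C)[CH2:1][NH2:7]`

C3-H7 has to be made, and N7-H7 and C1-C9 have to be broken, in the reaction `[H]/N=[C:9](/[CH:8]=[C:3](\C)C(=C)C)[CH2:1][NH2:7]>>[NH:7]=[CH2:1].C=C(C)[CH:3](C)[CH:8]=[C:9]=N`. In this step a carbon-hydrogen bond forms, a carbon-carbon bond breaks, a hydrogen-nitrogen bond breaks, a carbon-carbon single bond becomes a double bond, a carbon-nitrogen single bond becomes a double bond and a carbon-carbon double bond becomes a single bond; the steps of its class, steps that start from one molecule, taken from two public data sets and computed anew, all share this pattern of bonds between the same elements. Membership goes by the changing bonds and by which of them share an atom, not by what else the molecule bears; the largest member has 10 non-hydrogen atoms.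

The reactant `[H]/N=[C:9](/[CH:8]=[C:3](\C)C(=C)C)[CH2:1][NH2:7]` is one open-chain molecule. Its C9 is an imine carbon: it carries a double bond to an unlabelled nitrogen that bears one hydrogen, and single bonds to C1 and C8. C1 is a methylene carbon that links C9 to the primary amino nitrogen N7, which bears H7 and one further hydrogen. C8 bears one hydrogen and a double bond to C3, and C3 carries a methyl group and an isopropenyl group. From the imine nitrogen through C9, C8 and C3 into the isopropenyl group, the chain is drawn with alternating double and single bonds. The loss of C1-C9 divides the molecule into two products. C1-N7 rises to a double bond, C9-C8 rises to a double bond, and C3-C8 drops to a single bond. At the saddle point the reacting atoms form a ring of six atoms. One product, `[CH2:1]=[NH:7]`, is a small imine in which C1 bears two hydrogens and N7 bears one. The other, `C=C(C)[CH:3](C)[CH:8]=[C:9]=N`, is a ketenimine: C3 is now a saturated carbon bearing the former H7, and C9 bears double bonds to C8 and to its nitrogen.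

On geometries from B3LYP-D3(BJ)/def2-SVP throughout: electronic energies in the gas phase, with barriers from the minimum at the reactant end of the path. This step's barrier reads 60.4 kcal/mol at B3LYP/def2-SVP and 58.5 kcal/mol at B3LYP-D3(BJ)/def2-SVP, a move by -1.9 kcal/mol. Its class, 62 steps computed alike, has a median of -0.8 kcal/mol for that change, with eight of ten from -1.5 kcal/mol to -0.2 kcal/mol: this step lies under the lower end of that span. What carries over to a next step computed alike is the barrier at B3LYP/def2-SVP plus the class's median, with an allowance of 0.7 kcal/mol, as an estimate of the barrier at B3LYP-D3(BJ)/def2-SVP: in the class itself that held for eight of ten or more of the steps. For this step the sum of 60.4 kcal/mol and the median is 59.6 kcal/mol; the barrier at B3LYP-D3(BJ)/def2-SVP is 58.5 kcal/mol, 1.1 kcal/mol away, outside the allowance; without the median the distance is 1.9 kcal/mol. This step is one of the 62 steps counted.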